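`CC(=O)/[CH:7]=[N+:1](/C)[O-:3].C[C:5](C(=O)C(F)(F)F)=[CH2:8]`

The ring to keep in view has five atoms, C7, N1, O3, C8 and C5, and the reaction as drawn is `CC(=O)/[CH:7]=[N+:1](/C)[O-:3].C[C:5](C(=O)C(F)(F)F)=[CH2:8]>>CC(=O)[C@H:7]1[N:1](C)[O:3][CH2:8][C@:5]1(C)C(=O)C(F)(F)F`. The step drawn here, read from left to right, is a 1,3-dipolar cycloaddition of a nitrone to an alkene. Two bonds form: C7-C5 and O3-C8. C7-N1 drops to a single bond. C5-C8 drops to a single bond. The transition state is endo, with trifluoroacetyl as the reference group.

There is one saddle point here, so how high is its barrier? Which kind of energy goes into that number, and from which starting point is it counted?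

For these notes, the level is ωB97M-V/def2-TZVP//B3LYP-D3(BJ)/def2-SVP in the gas phase, the energies are given in electronic energy and a barrier is counted from the separated molecules, unless something else is named. Starting from bare electronic energy, the saddle point carries a 7.6 kcal/mol barrier at ωB97M-V/def2-TZVP//B3LYP-D3(BJ)/def2-SVP in the gas phase, in electronic energy, above the separated molecules. Zero-point energy is the vibrational energy a molecule keeps even in its lowest vibrational state. With that term in, the step has a 9.1 kcal/mol barrier at ωB97M-V/def2-TZVP//B3LYP-D3(BJ)/def2-SVP in the gas phase, in electronic energy with zero-point energy, above the separated molecules. Enthalpy comes next, with an 8.5 kcal/mol barrier at ωB97M-V/def2-TZVP//B3LYP-D3(BJ)/def2-SVP in the gas phase, in enthalpy, above the separated molecules. Free energy in the harmonic treatment gives a 23.3 kcal/mol barrier at ωB97M-V/def2-TZVP//B3LYP-D3(BJ)/def2-SVP in the gas phase, in free energy (harmonic, 1 atm), above the separated molecules. The treatment of low modes gives a 23.7 kcal/mol barrier at ωB97M-V/def2-TZVP//B3LYP-D3(BJ)/def2-SVP in the gas phase, in free energy (low modes after Grimme, 1 atm), above the separated molecules. Changing the standard state brings a 21.4 kcal/mol barrier at ωB97M-V/def2-TZVP//B3LYP-D3(BJ)/def2-SVP in the gas phase, in free energy (harmonic, 1 M), above the separated molecules, and with the low-mode treatment as well, a 21.9 kcal/mol barrier at ωB97M-V/def2-TZVP//B3LYP-D3(BJ)/def2-SVP in the gas phase, in free energy (low modes after Grimme, 1 M), above the separated molecules.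

Every number so far starts from the separated molecules. Is there a second place to start counting? The path has one, and the electronic barrier from there is a 14.4 kcal/mol barrier at ωB97M-V/def2-TZVP//B3LYP-D3(BJ)/def2-SVP in the gas phase, in electronic energy, above the complex of the two partners. With zero-point energy the count gives a 14.9 kcal/mol barrier at ωB97M-V/def2-TZVP//B3LYP-D3(BJ)/def2-SVP in the gas phase, in electronic energy with zero-point energy, above the complex of the two partners, and enthalpy gives a 13.9 kcal/mol barrier at ωB97M-V/def2-TZVP//B3LYP-D3(BJ)/def2-SVP in the gas phase, in enthalpy, above the complex of the two partners. Free energy from the complex comes to a 17.6 kcal/mol barrier at ωB97M-V/def2-TZVP//B3LYP-D3(BJ)/def2-SVP in the gas phase, in free energy (harmonic, 1 M), above the complex of the two partners, and with the low-mode treatment to a 16.4 kcal/mol barrier at ωB97M-V/def2-TZVP//B3LYP-D3(BJ)/def2-SVP in the gas phase, in free energy (low modes after Grimme, 1 M), above the complex of the two partners.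

How far apart do the two zeros lie? Counted from the complex of the two partners the barrier in electronic energy at B3LYP-D3(BJ)/def2-SVP in the gas phase is 10.4 kcal/mol higher than counted from the separated molecules. One caution: in a basis of this size each partner borrows the other's basis functions once the two are close, which lowers the complex and the transition state by a few kcal/mol against the separated molecules (basis-set superposition).

Where does the step lead? The path gives a -10.3 kcal/mol reaction energy at B3LYP-D3(BJ)/def2-SVP in the gas phase, in electronic energy, between the minima at the two ends of the path. The same path has a -19.1 kcal/mol reaction energy at ωB97M-V/def2-TZVP//B3LYP-D3(BJ)/def2-SVP in the gas phase, in electronic energy, between the minima at the two ends of the path.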